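Which bonds have to change in `O=[N+]([O-])/[CH:1]=[CH:9]\[O:2][CH2:7][CH:4]=[CH2:3]>>O=[N+]([O-])[C@@H:1]([CH2:3][CH:4]=[CH2:7])[CH:9]=[O:2]`?

C1-C3 has to be made and O2-C7 has to be broken. The step drawn here, read from left to right, is a Claisen-type [3,3]-sigmatropic rearrangement of an allyl vinyl or allyl aryl ether, sulfide or amine.

The reactant is an open chain with no ring in it. Read it from the nitro group onward. C1 bears the nitro group and one hydrogen, and it is double-bonded to C9. C9 bears one hydrogen and the ether oxygen O2. O2 is joined to C7, a methylene carbon. C7 is joined to C4, which bears one hydrogen and is double-bonded to the methylene end C3. The nitro group, drawn with a positive nitrogen and one negative oxygen, stands on the same side of the C1-C9 double bond as O2.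

The six atoms C1, C9, O2, C7, C4 and C3 make up a chain, with C1 and C3 at its ends and O2-C7 in its middle. At the saddle point these six reacting atoms form a ring, in the shape of a chair.

Beside the bond made and the bond broken, four bonds of the chain change order. C1-C9 drops to a single bond, and C4-C3 drops to a single bond. C9-O2 rises to a double bond, and C7-C4 rises to a double bond.

The product is an open-chain aldehyde, with C1-C3 as its new bond. C1 now bears the nitro group, one hydrogen, C3 and the aldehyde carbon C9, and it is a stereocentre, drawn in one configuration. C7 is now a methylene end.

Counted from the reactant at its lowest located minimum: electronic energies, gas phase, geometries from B3LYP-D3(BJ)/def2-SVP throughout. This step's barrier reads 26.7 kcal/mol at B3LYP-D3(BJ)/def2-SVP and 25.3 kcal/mol at B3LYP-D3(BJ)/def2-TZVP, a move by -1.4 kcal/mol. In its class, 2,091 steps computed alike, the same change comes to -1.3 kcal/mol in the median and to between -2.2 kcal/mol and -0.1 kcal/mol in eight of ten: this step lies inside that span. The barrier at B3LYP-D3(BJ)/def2-SVP with the class's median added came within 1.2 kcal/mol of the barrier at B3LYP-D3(BJ)/def2-TZVP in eight of ten or more of these steps: allow for as much on a next step of the class. For this step too the sum came within the allowance: 25.4 kcal/mol, 0.1 kcal/mol from its barrier at B3LYP-D3(BJ)/def2-TZVP.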